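`CC(=O)[C:4]#[N+:3][O-:5].c1ccc([CH:2]=[CH2:7])nc1`

Five atoms make up the ring of reacting atoms at the saddle point: C4, N3 and O5 of one molecule, C2 and C7 of the other. The three-atom partner is `CC(=O)[C:4]#[N+:3][O-:5]`, in which C4 carries an acetyl group and is drawn with a triple bond to N3, while N3 bears a formal positive charge and O5 a formal negative one. The two-atom partner is `c1ccc([CH:2]=[CH2:7])nc1`, a vinyl group on a pyridine ring, with C2 attached to the ring carbon next to the nitrogen and C7 as the terminal methylene end. The product is `CC(=O)[C:4]1=[N:3][O:5][C@@H:2](c2ccccn2)[CH2:7]1`.

Reading the drawn structures from left to right, C4-C7 forms and O5-C2 forms. C4-N3 drops to a double bond, and C7-C2 drops to a single bond. The oxygen end thus arrives at the carbon that holds the pyridyl group, and the acetyl-bearing carbon arrives at the methylene end. C2 becomes a stereocentre in the new heterocycle.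

The saddle point and the minima on both sides of it were optimised once, and each further level is a single point on those structures. For the energies a convention is needed: the level is B3LYP-D3(BJ)/def2-SVP in the gas phase and the energies are given in electronic energy, unless something else is named; a barrier is counted from the separated molecules.

How high is the barrier of this step at the level of the geometries? What does a change to each of the other levels do to it? What does the dispersion term contribute?

The shifts come before the barriers. As for the dispersion term, at B3LYP-D3(BJ)/def2-SVP, in electronic energy, the D3(BJ) dispersion term lowers the barrier, counted from the separated molecules, by 7.0 kcal/mol. As for the single points, going from B3LYP-D3(BJ)/def2-SVP to B3LYP/6-31G(d)//B3LYP-D3(BJ)/def2-SVP, in electronic energy in the gas phase, raises the barrier, counted from the separated molecules, by 5.7 kcal/mol. For the second family of levels, going from B3LYP-D3(BJ)/def2-SVP to M06-2X/6-311+G(d,p)//B3LYP-D3(BJ)/def2-SVP, in electronic energy in the gas phase, raises the barrier, counted from the separated molecules, by 5.7 kcal/mol. Within that family, going from B3LYP-D3(BJ)/def2-SVP to M06-2X/def2-TZVP//B3LYP-D3(BJ)/def2-SVP, in electronic energy in the gas phase, raises the barrier, counted from the separated molecules, by 7.8 kcal/mol.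

Now the barriers themselves. At the level of the optimisation the step has a barrier of 4.6 kcal/mol in electronic energy above the separated molecules at B3LYP-D3(BJ)/def2-SVP in the gas phase. The single point with the dispersion term left out yields a barrier of 11.6 kcal/mol in electronic energy above the separated molecules at B3LYP/def2-SVP//B3LYP-D3(BJ)/def2-SVP in the gas phase. Next stands a barrier of 10.4 kcal/mol in electronic energy above the separated molecules at B3LYP/6-31G(d)//B3LYP-D3(BJ)/def2-SVP in the gas phase. The first of the two remaining single points returns a barrier of 10.3 kcal/mol in electronic energy above the separated molecules at M06-2X/6-311+G(d,p)//B3LYP-D3(BJ)/def2-SVP in the gas phase. The other comes out as a barrier of 12.4 kcal/mol in electronic energy above the separated molecules at M06-2X/def2-TZVP//B3LYP-D3(BJ)/def2-SVP in the gas phase.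

The reaction energies are taken in the same order of levels. The calculation finds a reaction energy of -46.3 kcal/mol in electronic energy between the separate, relaxed molecules of the two sides at B3LYP-D3(BJ)/def2-SVP in the gas phase. Its counterpart with the dispersion term left out is a reaction energy of -40.1 kcal/mol in electronic energy between the separate, relaxed molecules of the two sides at B3LYP/def2-SVP//B3LYP-D3(BJ)/def2-SVP in the gas phase. Then there is a reaction energy of -43.8 kcal/mol in electronic energy between the separate, relaxed molecules of the two sides at B3LYP/6-31G(d)//B3LYP-D3(BJ)/def2-SVP in the gas phase. The ring closure has a reaction energy of -53.5 kcal/mol in electronic energy between the separate, relaxed molecules of the two sides at M06-2X/6-311+G(d,p)//B3LYP-D3(BJ)/def2-SVP in the gas phase. The closing entry is a reaction energy of -50.7 kcal/mol in electronic energy between the separate, relaxed molecules of the two sides at M06-2X/def2-TZVP//B3LYP-D3(BJ)/def2-SVP in the gas phase.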